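`C[C:4](C)=[O+:7][O-:6].Fc1ccc(C[NH2:5])cc1`

Two methyl groups sit on C4 of the carbonyl oxide `C[C:4](C)=[O+:7][O-:6]`, and C4 is drawn with a double bond to O7; O7 carries a positive formal charge and the terminal oxygen O6 a negative one. In the other molecule, `Fc1ccc(C[NH2:5])cc1`, N5 is a primary amine nitrogen: it holds two hydrogens, one of them named H5, and a methylene group that links it to a benzene ring with fluorine para to that methylene. The product side is one molecule, `C[C:4](C)([O:7][OH:6])[NH:5]Cc1ccc(F)cc1`. The step drawn here, read from left to right, is an addition of an N-H bond across a carbonyl oxide.

Two bonds are new on the product side and one is gone. C4-N5 forms between the carbon of the carbonyl oxide and the amine nitrogen. O6-H5 forms at the terminal oxygen, and N5-H5 breaks: H5 is bound to nitrogen on the left and to oxygen on the right. C4-O7 drops to a single bond. The product is drawn with no formal charges: O7 is a neutral oxygen between C4 and O6, and O6 is the end of a hydroperoxide group. C4 bears both N5 and O7 on the product side, and N5 is a secondary amine nitrogen.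

In this class two molecules become one; a reaction energy here is the product side's energy less the reactant side's, taken between the separate, relaxed molecules of the two sides; energies, geometries and harmonic frequencies alike come from B3LYP-D3(BJ)/def2-SVP, gas phase; 298.15 K, every species an ideal gas at 1 atm; the entropy term means minus the temperature times the entropy of the product side less that of the reactant side, so lost entropy shows as a plus. This step's reaction energy is -43.5 kcal/mol in electronic energy and -27.5 kcal/mol in free energy: a correction of +16.0 kcal/mol. +13.3 kcal/mol is the entropy term by itself: two freely moving molecules have become one, which trades translation and rotation for vibration; the rest of the correction, +2.7 kcal/mol, is zero-point energy and thermal enthalpy. Over 30,148 computed steps of every class in which two molecules become one (up to 28 non-hydrogen atoms), the correction has a median of +18.1 kcal/mol, and four in five lie between +16.0 kcal/mol and +19.8 kcal/mol; for a step whose class is not counted, that gives the rule by the count of molecules: electronic reaction energy plus 18.1 kcal/mol, margin 2.1 kcal/mol. That count is mostly of cycloadditions, though, and a whole class of any kind can lie outside its margin, often at about 15 kcal/mol. For the 41 steps counted in this class alone the correction has a median of +15.8 kcal/mol and spans +13.9 kcal/mol to +17.2 kcal/mol in four cases of five; the step told here stands inside that range. On a further step of the class the estimate of the reaction energy in free energy is its electronic reaction energy plus 15.8 kcal/mol, with a margin of 1.9 kcal/mol (how far that range reaches from its median: at least four in five of the counted steps stay within that margin); a margin here is on the correction alone, not on the reaction energy's own accuracy. This step by the count of molecules: -25.4 kcal/mol, against -27.5 kcal/mol from the calculation, a gap of 2.1 kcal/mol, inside the count's margin of 2.1 kcal/mol. By the class's median, -43.5 kcal/mol plus 15.8 kcal/mol, the estimate for this step is -27.7 kcal/mol: a gap of 0.2 kcal/mol to the computed -27.5 kcal/mol, inside the class's margin of 1.9 kcal/mol; the nearer estimate is the class's.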